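In `C[C:5]#[N+:1][O-:8].CC[C:4](C(F)(F)F)=[O:2]>>CC[C@:4]1(C(F)(F)F)[O:8][N:1]=[C:5](C)[O:2]1` I have to make two bonds, C5-O2 and O8-C4. I count no bond that breaks as drawn. C5-N1 is drawn triple on the left and double on the right. O2-C4 drops to a single bond. The step drawn here, read from left to right, is a 1,3-dipolar cycloaddition of a nitrile oxide to a carbonyl group.

I read the partners. C5 carries a methyl group and is tied to N1, and N1 is tied to O8. C4 carries an ethyl group and a trifluoromethyl group, and it is double-bonded to O2. The product ring holds five atoms: C4, O8, N1, C5 and O2. At the saddle point the reacting atoms form a ring of five atoms.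

The saddle point and the minima on both sides were optimised at B3LYP-D3(BJ)/def2-SVP. Every other level here is a single point on those geometries. Two questions are open. How high is the barrier? How far does that number differ from level to level? I fix my terms now.

Unless something else is named, barriers are counted from the separated molecules and given in electronic energy, in the gas phase, at B3LYP-D3(BJ)/def2-SVP.

I take the other levels one at a time, shifts first. Going from B3LYP-D3(BJ)/def2-SVP to B3LYP/6-31G(d)//B3LYP-D3(BJ)/def2-SVP, in electronic energy in the gas phase, raises the barrier, counted from the separated molecules, by 4.3 kcal/mol. I note the next one too: going from B3LYP-D3(BJ)/def2-SVP to B3LYP-D3(BJ)/6-31G(d)//B3LYP-D3(BJ)/def2-SVP, in electronic energy in the gas phase, lowers the barrier, counted from the separated molecules, by 1.6 kcal/mol. On to the third, where going from B3LYP-D3(BJ)/def2-SVP to M06-2X/def2-TZVP//B3LYP-D3(BJ)/def2-SVP, in electronic energy in the gas phase, raises the barrier, counted from the separated molecules, by 4.9 kcal/mol. And for the last one, going from B3LYP-D3(BJ)/def2-SVP to PBE0-D3(BJ)/def2-TZVP//B3LYP-D3(BJ)/def2-SVP, in electronic energy in the gas phase, raises the barrier, counted from the separated molecules, by 3.1 kcal/mol.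

Now the barriers themselves, in the same order. The geometry's own level has a barrier of 6.1 kcal/mol at B3LYP-D3(BJ)/def2-SVP in the gas phase, in electronic energy, above the separated molecules. The first single point yields a barrier of 10.4 kcal/mol at B3LYP/6-31G(d)//B3LYP-D3(BJ)/def2-SVP in the gas phase, in electronic energy, above the separated molecules. The second yields a barrier of 4.5 kcal/mol at B3LYP-D3(BJ)/6-31G(d)//B3LYP-D3(BJ)/def2-SVP in the gas phase, in electronic energy, above the separated molecules. The third brings a barrier of 11.0 kcal/mol at M06-2X/def2-TZVP//B3LYP-D3(BJ)/def2-SVP in the gas phase, in electronic energy, above the separated molecules. The fourth brings a barrier of 9.2 kcal/mol at PBE0-D3(BJ)/def2-TZVP//B3LYP-D3(BJ)/def2-SVP in the gas phase, in electronic energy, above the separated molecules.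

One question remains for me. How do the two sides of the step stand to each other? The geometry's own level has a -37.3 kcal/mol reaction energy at B3LYP-D3(BJ)/def2-SVP in the gas phase, in electronic energy, between the separate, relaxed molecules of the two sides. The first single point yields a -35.1 kcal/mol reaction energy at B3LYP/6-31G(d)//B3LYP-D3(BJ)/def2-SVP in the gas phase, in electronic energy, between the separate, relaxed molecules of the two sides. The second yields a -40.9 kcal/mol reaction energy at B3LYP-D3(BJ)/6-31G(d)//B3LYP-D3(BJ)/def2-SVP in the gas phase, in electronic energy, between the separate, relaxed molecules of the two sides. The third brings a -41.9 kcal/mol reaction energy at M06-2X/def2-TZVP//B3LYP-D3(BJ)/def2-SVP in the gas phase, in electronic energy, between the separate, relaxed molecules of the two sides. The fourth brings a -40.0 kcal/mol reaction energy at PBE0-D3(BJ)/def2-TZVP//B3LYP-D3(BJ)/def2-SVP in the gas phase, in electronic energy, between the separate, relaxed molecules of the two sides.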